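What do the drawn structures show? The reactant `[H]/[N:4]=[C:1]1\OC[C@@H:5]1[NH2:3]` is a ring of four atoms: one oxygen, one methylene carbon, C5 and C1. C1 carries an exocyclic double bond to N4, and N4 bears H4. Its ring neighbour C5 carries the amino nitrogen N3, which bears H3. With labels the step is `C1O/[C:1](=[N:4]\[H])[C@H:5]1[NH2:3]>>[H][H].[H]/[N:3]=[CH:5]\CO[C:1]#[N:4]`.

Which bonds have to change? N3-H3 breaks, N4-H4 breaks and the ring bond C5-C1 breaks, while H3-H4 forms. In the product `[H]/[N:3]=[CH:5]\CO[C:1]#[N:4]` N3-C5 rises to a double bond, C1 and N4 make up a cyano group on the oxygen, and the second product is `[H][H]`. The reacting atoms H3, N3, C5, C1, N4 and H4 form a ring of six atoms at the transition state.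

What would one expect from the structures alone? The forecaster reasoned that loosening two bonds from nitrogen to hydrogen at once should be costly. It reasoned that opening the small ring and a push from the lone pair on N3 would help C5-C1 to let go, so that the barrier should stay under that of an unassisted loss of dihydrogen from a saturated amine. The forecaster expected C5-C1 to be clearly stretched but not gone at the transition state. It reasoned that the light hydrogens would be more advanced, so that N4-H4 should be stretched beyond its normal length and further along than C5-C1.

The saddle point and the energies at ωB97X-D3/def2-TZVP are those of the data set of Grambow, Pattanaik and Green: enthalpies in the gas phase, each side as the set optimised it, the molecules of a side together as one complex. The set checked that the motion of the imaginary mode fits the bonds that change and reports no path followed down from the saddle point. Bond orders (Wiberg, IAO basis) and IAO charges are ours, at B3LYP-D3(BJ)/def2-SVP on the set's geometries, as is any energy named at that level.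

How long are the four bonds at the saddle point? For comparison, the calculation gives a C5-C1 distance of 1.52 Å in the reactant and an N4-H4 distance of 1.02 Å. The saddle point shows 0.88 Å for H3-H4 and 1.48 Å for N3-H3 and 1.90 Å for C5-C1 and 1.52 Å for N4-H4 at the transition state. On the ring bond: the forecast of 2.05 Å for C5-C1 is 0.15 Å longer than the calculated value and counts as a hit. On the bond from the imine nitrogen to its hydrogen: the forecast of 1.35 Å for N4-H4 is 0.17 Å shorter than the calculated value.

How far has each bond come? By bond order, N4-H4 has made 67% of its change in bond order, and C5-C1 has made 54% of its change in bond order. On these two bonds: the blind forecast that N4-H4 would be further along than C5-C1 at the transition state has the numbers leaning in its favour: they put N4-H4 ahead, though not by enough on every measure for a firm call. On the two bonds from nitrogen to hydrogen: N4-H4 and N3-H3 are about equally far along at the transition state. For the new bond, H3-H4 has made 54% of its change in bond order at the transition state.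

Which side does the saddle point look like? On the calculation's count, the four forming and breaking bonds have made 60% of their change in bond order on average, and this is a central transition state.

How high is the climb? The calculation gives a 93.6 kcal/mol barrier above the reactant. On this height: the blind forecast of 52.0 kcal/mol for the barrier lies 41.6 kcal/mol under the calculated value.

How do the two sides compare? The calculation gives a reaction energy that comes to 37.2 kcal/mol. For the way back it gives a 56.4 kcal/mol reverse barrier above the products' complex.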